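The question is how the exchange `[H]/N=[C:6](\C)[NH2:9].[H]/N=[C:1](\N)[N:4](C)C>>[H]/N=[C:6](\C)[N:4](C)C.N=[C:1](N)[NH2:9]` runs, how high its barrier is and what its transition state looks like.

At first sight the forecaster pictured a direct exchange of two amine substituents between two amidine-type carbons. Partner A is `[H]/N=[C:6](\C)[NH2:9]`, which bears C6 and N9, and partner B is `[H]/N=[C:1](\N)[N:4](C)C`, which bears C1 and N4. C6 carries a methyl group, an imine nitrogen and the amino nitrogen N9. C1 carries an imine nitrogen, an amino group and the dimethylamino nitrogen N4. N4-C6 and C1-N9 form, and C6-N9 and N4-C1 break. The methyl group, both imine nitrogens and the amino group on C1 stay where they are, and each of the two carbons has three neighbours on both sides of the arrow.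

The forecaster reasoned that the only sensible route would pass through a diamond-shaped ring of the four atoms C1, N9, C6 and N4. It reasoned that neither a leaving group nor a proton shuttle would be there to help. The forecaster argued that each nitrogen would have to attack a carbon already stabilised by conjugation. It assumed that the bonds being broken would have partial double-bond character from delocalisation into the imine nitrogen. It also thought that the lone pairs of the attacking nitrogens would be poorly aligned with the carbon p orbitals. The forecaster expected a barrier beyond what any thermal process would tolerate.

The forecaster reasoned that the swap would be close to neutral in energy. It argued that the two amine groups would only trade places between closely related carbons. The forecaster concluded that so symmetric-looking an exchange should have a central transition state, with breaking and forming bonds at comparable lengths. It thought of N9 as a small primary amine nitrogen and of C1 as a delocalised guanidine carbon. It expected C1-N9 to be the shorter forming bond and N4-C6 the longer one.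

Now the geometry of the calculated saddle point, bond by bond. One forming bond shows an N4-C6 distance of 1.37 Å at the product end of the path and an N4-C6 distance of 1.92 Å at the transition state. The forecast of 2.10 Å for N4-C6 is 0.18 Å longer than the calculated value. The other forming bond shows a C1-N9 distance of 1.40 Å at the product end of the path and a C1-N9 distance of 1.58 Å at the transition state. The forecast of 2.00 Å for C1-N9 is 0.42 Å longer than the calculated value. On the breaking side, the optimised path has a C6-N9 distance of 1.37 Å at the reactant end of the path and a C6-N9 distance of 1.51 Å at the transition state. The remaining bond of the ring has an N4-C1 distance of 1.40 Å at the reactant end of the path and an N4-C1 distance of 1.87 Å at the transition state.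

How far have the four bonds come? Here by bond order is meant the Wiberg bond order in the IAO basis, by charge the IAO charge, at B3LYP-D3(BJ)/def2-SVP. In the forming pair, the bond order of N4-C6 at the transition state, 0.43, is smaller than that of C1-N9, 0.74. In the breaking pair, the bond order of N4-C1 at the transition state, 0.46, is smaller than that of C6-N9, 0.86. Counted as progress for the forming pair, N4-C6 has made 35% of its change in bond order at the transition state and C1-N9 has made 67% of its change in bond order. For the breaking pair, C6-N9 has made 28% of its change in bond order and N4-C1 has made 58% of its change in bond order. The four forming and breaking bonds have made 47% of their change in bond order on average. The blind forecast that the transition state would be central holds: this is a central transition state.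

The sequence of the changes can be read along the path. Along the path N4-C6 lags behind C1-N9, and along the path C6-N9 lags behind N4-C1. The motion across the saddle point has a single imaginary frequency of 300i cm-1. Within that motion, of the stretching of the four forming and breaking bonds in the imaginary mode, N4-C6 makes up 51%, and of the stretching of the four forming and breaking bonds in the imaginary mode, N4-C1 makes up 42%.

The charges come next. The computed structures put on N9 a charge of -0.47 e on N9 at the reactant end of the path and a charge of -0.25 e on N9 at the transition state. On N4 they put a charge of -0.20 e on N4 at the reactant end of the path and a charge of -0.26 e on N4 at the transition state. Between the two molecules, partner A has given up 0.20 e of charge at the transition state, and partner B has taken up 0.20 e of charge at the transition state.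

The frontier orbitals belong to the separate partners. Partner A has the HOMO of partner A at -6.3 eV at B3LYP-D3(BJ)/def2-SVP and the LUMO of partner A at 0.9 eV at B3LYP-D3(BJ)/def2-SVP. Partner B has the HOMO of partner B at -5.8 eV at B3LYP-D3(BJ)/def2-SVP and the LUMO of partner B at 1.1 eV at B3LYP-D3(BJ)/def2-SVP. Set across the two partners, the gap from the HOMO of partner B to the LUMO of partner A at B3LYP-D3(BJ)/def2-SVP, 6.8 eV, is smaller than the gap from the HOMO of partner A to the LUMO of partner B at B3LYP-D3(BJ)/def2-SVP, 7.4 eV.

What remains is the cost of reaching this structure. For the energies, the level is ωB97M-V/def2-TZVP//B3LYP-D3(BJ)/def2-SVP in the gas phase and the energies are given in electronic energy, unless something else is named; a barrier is counted from the separated molecules. Partner A carries an electronic distortion energy of partner A of 21.2 kcal/mol at B3LYP-D3(BJ)/def2-SVP in the gas phase. Partner B carries an electronic distortion energy of partner B of 78.8 kcal/mol at B3LYP-D3(BJ)/def2-SVP in the gas phase. Against these stands an electronic interaction energy of -40.1 kcal/mol between the two distorted partners at the transition state at B3LYP-D3(BJ)/def2-SVP in the gas phase. The 21.2 kcal/mol of electronic energy to distort partner A, the 78.8 kcal/mol of electronic energy to distort partner B and the electronic interaction energy of -40.1 kcal/mol between them add up to the barrier of 59.9 kcal/mol in electronic energy above the separated molecules at B3LYP-D3(BJ)/def2-SVP in the gas phase. The climb itself comes out as a barrier in electronic energy above the separated molecules at ωB97M-V/def2-TZVP//B3LYP-D3(BJ)/def2-SVP in the gas phase that comes to 64.7 kcal/mol. The blind forecast of 48.0 kcal/mol for the barrier in electronic energy above the separated molecules at ωB97M-V/def2-TZVP//B3LYP-D3(BJ)/def2-SVP in the gas phase lies 16.7 kcal/mol under the calculated value.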